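Student: In `C[C@H:3]1[CH:6]=[C:5](c2ccco2)[CH2:7][C:2](=O)[O:1]1>>C/[CH:3]=[CH:6]\[C:5](c1ccco1)=[CH2:7].O=[C:2]=[O:1]`, which bonds have to change, and how high is the barrier?

Tutor: Two bonds have to break, C7-C2 and C3-O1, and no bond forms between a fresh pair of atoms. Everything else is a change of order among atoms that stay joined. C7-C5 rises to a double bond. C6-C3 rises to a double bond, and C5-C6 drops to a single bond. O1-C2 rises to a double bond as well.

Now read the ring in `C[C@H:3]1[CH:6]=[C:5](c2ccco2)[CH2:7][C:2](=O)[O:1]1`, which has six members: O1, C2, C7, C5, C6 and C3. O1 is the ring oxygen of an ester group, and C2 is its carbonyl carbon, with another oxygen outside the ring. C7 is a methylene carbon joined to C2 and C5. C5 carries the furan ring and is double-bonded to C6 as drawn. C6 bears one hydrogen and is joined to C3, which carries the methyl group and one hydrogen and closes the ring through O1.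

Cutting the ring at C7-C2 and C3-O1 leaves two fragments. One holds C2 with its two oxygens, and that is carbon dioxide, `O=C=O`. The other holds the four carbons C3, C6, C5 and C7, and that is the diene `[CH2:7]=[C:5](/[CH:6]=[CH:3]\C)c1ccco1`. In the diene the double bonds stand between C7 and C5 and between C6 and C3, with a single bond joining C5 and C6. The furan ring stays on C5 and the methyl group stays on C3. C3 is drawn as a stereocentre in the ring. In the diene it is a double-bond carbon, and C6-C3 is drawn with the methyl group and C5 cis.

Energies are electronic, at B3LYP-D3(BJ)/def2-SVP; the barrier is counted from the minimum at the reactant end of the path; each number in a solvent rests on single points at the gas-phase geometries and is set against the gas phase; 0.5 kcal/mol or less counts as about the same. The calculation finds a barrier of 39.2 kcal/mol in the gas phase for this loss of carbon dioxide. For acetonitrile, the conductor-like model lowers the barrier by 5.0 kcal/mol; SMD lowers it by 3.9 kcal/mol. For toluene, the conductor-like model lowers the barrier by 2.5 kcal/mol; SMD lowers it by 1.7 kcal/mol. Of the two solvents in the conductor-like model, acetonitrile gives the lower barrier, by 2.5 kcal/mol. Charges are IAO charges. The labelled atoms are the ring atoms as drawn, O1, C2, C7, C5, C6 and C3; at them C7-C2 and C3-O1 break, C7-C5, C6-C3 and O1-C2 each rise to a double bond, and C5-C6 drops to a single bond. Signs aside, the labelled atoms bear 0.21 e more charge at the transition state than at the reactant end of the path. In every 100 steps computed alike whose labelled atoms bear over 0.10 e more charge, signs aside, at the transition state, acetonitrile in the conductor-like model lowers the barrier in 64, raises it in 16 and leaves it about the same in 20: this step belongs to the 64 with the lower barrier; in SMD acetonitrile lowers this step's barrier. On the same geometries the more reliable ωB97M-V/def2-TZVP gives this step a gas-phase barrier of 46.4 kcal/mol.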